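`C[C:2]#[N+:3][O-:4].c1coc([CH:8]=[S:9])n1`

The ring of atoms in which the bonds change has five members, C2, N3, O4, C8 and S9, and the reaction that closes it is drawn as `C[C:2]#[N+:3][O-:4].c1coc([CH:8]=[S:9])n1>>C[C:2]1=[N:3][O:4][C@@H:8](c2ncco2)[S:9]1`. One partner is acetonitrile oxide: a methyl group stands on C2, C2 is triply bonded to N3, and N3, with a formal positive charge, is bonded to O4, which has a formal negative charge. The other partner is a thioaldehyde: C8 bears one hydrogen, is doubly bonded to S9, and has its remaining bond to an oxazole ring, at the ring carbon that stands between the ring oxygen and the ring nitrogen. C2-S9 forms and O4-C8 forms in the same step, while C2-N3 drops to a double bond and S9-C8 drops to a single bond. The product has a new five-membered ring and no formal charges; in it C2 bears the methyl group, S9 and a double bond to N3, and C8, a stereocentre as drawn, bears hydrogen, O4, S9 and the oxazole ring.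

For this reaction's class there is a card (a summary in numbers, counted over reactions of one class), made from 34 reactions that we computed ourselves; as drawn, each is a 1,3-dipolar cycloaddition of a nitrile oxide to a thiocarbonyl group; all of them pair a nitrile oxide with a thioaldehyde whose thioformyl group stands on a saturated carbon or an aromatic ring, or a thioketone; in all they have 11 to 21 non-hydrogen atoms. A barrier counts from the separated molecules; all energies are electronic, at ωB97M-V/def2-TZVP//B3LYP-D3(BJ)/def2-SVP in the gas phase. The barriers on the card centre on a median of 3.5 kcal/mol and, for eight of ten, stay between 1.7 kcal/mol and 5.5 kcal/mol. How far the median of the others carries as an estimate, the members show: left out in turn and given it, they are missed by 1.2 kcal/mol on the mean; for 79% of them it lies within two kcal/mol. The card's estimate for this reaction, made without it, comes to 3.6 kcal/mol. Computed for this reaction itself, the barrier is 2.7 kcal/mol. Among the card's barriers this one lies inside the span that holds eight of ten. The estimate is 0.9 kcal/mol too high; this miss is smaller than the card's mean error, 1.2 kcal/mol. At the saddle point, C2-S9: between 2.35 Å and 2.49 Å in eight of ten of the card's reactions, 2.43 Å by the card's estimate, 2.37 Å in the calculation; O4-C8: between 2.34 Å and 2.57 Å in eight of ten of the card's reactions, 2.49 Å by the card's estimate, 2.40 Å in the calculation.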